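`FC(F)[CH2:3][OH:5].COCC[CH:6]=[O:1]`

Let us start on the board with what is drawn. C3 carries a hydroxyl group, O5-H5, and the hydrogen H3, and the carbon next to C3 bears two fluorines. In the other molecule, C6 is an aldehyde carbon doubly bonded to O1, and a methoxyethyl chain hangs from it. The whole step reads `FC(F)[CH2:3][OH:5].COCC[CH:6]=[O:1]>>FC(F)[CH:3]=[O:5].COCC[CH2:6][OH:1]`.

The step drawn here, read from left to right, is an uncatalysed transfer of two hydrogens from an alcohol to a carbonyl group.

We can follow the atoms on the board. H3-C3 and O5-H5 break, while H3-C6 and H5-O1 form. C3-O5 gains double-bond character and C6-O1 drops to a single bond.

Before any energy, what should we expect from these structures? The forecaster reasoned that H3 would have to leave as a hydride from a carbon with no metal or base to help. It also reasoned that O1 would be only a weakly basic home for H5. The forecaster thought that the difluoromethyl group would make C3 a poor hydride donor and would destabilise positive character there. The forecaster expected the barrier to sit above that of an unsubstituted exchange of this kind.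

For the overall energy, the forecaster reasoned that a symmetric exchange would sit close to thermoneutral. The forecaster argued that the two fluorines would destabilise the new aldehyde and push the step uphill. A contact between the product hydroxyl and the ether oxygen should give a partial offset. The forecaster concluded that the step would end mildly uphill.

Now we put energies on the board: the level is ωB97M-V/def2-TZVP//B3LYP-D3(BJ)/def2-SVP in the gas phase, the energies are given in electronic energy and a barrier is counted from the separated molecules, unless something else is named. The calculation gives a 30.6 kcal/mol barrier above the separated molecules, in electronic energy at ωB97M-V/def2-TZVP//B3LYP-D3(BJ)/def2-SVP in the gas phase.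

The blind forecast of 38.0 kcal/mol for the barrier in electronic energy above the separated molecules at ωB97M-V/def2-TZVP//B3LYP-D3(BJ)/def2-SVP in the gas phase turned out 7.4 kcal/mol too high.

What happens when we hold the geometries fixed and vary the level? Side by side, with the saddle point and the minima on both sides kept as optimised at B3LYP-D3(BJ)/def2-SVP, the barrier in electronic energy above the separated molecules in the gas phase comes to 20.6 kcal/mol at B3LYP-D3(BJ)/def2-SVP, 30.5 kcal/mol at B3LYP/6-31G(d), 29.6 kcal/mol at M06-2X/def2-TZVP, 29.9 kcal/mol at ωB97X-D/6-311+G(d,p) and 30.6 kcal/mol at ωB97M-V/def2-TZVP.

We take the shifts one at a time. In electronic energy in the gas phase, the change from B3LYP-D3(BJ)/def2-SVP to B3LYP/6-31G(d)//B3LYP-D3(BJ)/def2-SVP raises the barrier, counted from the separated molecules, by 9.9 kcal/mol. Next, in electronic energy in the gas phase, the change from B3LYP-D3(BJ)/def2-SVP to M06-2X/def2-TZVP//B3LYP-D3(BJ)/def2-SVP raises the barrier, counted from the separated molecules, by 9.0 kcal/mol. Then, in electronic energy in the gas phase, the change from B3LYP-D3(BJ)/def2-SVP to ωB97X-D/6-311+G(d,p)//B3LYP-D3(BJ)/def2-SVP raises the barrier, counted from the separated molecules, by 9.3 kcal/mol.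

Now we surround the molecules with a continuum. Going from the gas phase to a conductor-like polarizable continuum model of acetonitrile at B3LYP-D3(BJ)/def2-SVP, in electronic energy, raises the barrier, counted from the separated molecules, by 3.2 kcal/mol, and going from the gas phase to the SMD (solvation model based on density) continuum model of acetonitrile at B3LYP-D3(BJ)/def2-SVP, in electronic energy, raises the barrier, counted from the separated molecules, by 2.1 kcal/mol. Going from the gas phase to a conductor-like polarizable continuum model of toluene at B3LYP-D3(BJ)/def2-SVP, in electronic energy, raises the barrier, counted from the separated molecules, by 1.8 kcal/mol, and going from the gas phase to the SMD (solvation model based on density) continuum model of toluene at B3LYP-D3(BJ)/def2-SVP, in electronic energy, raises the barrier, counted from the separated molecules, by 1.2 kcal/mol.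

Where does the step lead? The path ends with a reaction energy that comes to 8.8 kcal/mol between the minima at the two ends of the path, in electronic energy at ωB97M-V/def2-TZVP//B3LYP-D3(BJ)/def2-SVP in the gas phase. We also note a reaction energy that comes to 7.8 kcal/mol between the minima at the two ends of the path, in electronic energy at B3LYP-D3(BJ)/def2-SVP in the gas phase. The two sides give a reaction energy that comes to 6.5 kcal/mol between the separate, relaxed molecules of the two sides, in electronic energy at ωB97M-V/def2-TZVP//B3LYP-D3(BJ)/def2-SVP in the gas phase.

The blind forecast of 4.0 kcal/mol for the reaction energy in electronic energy between the separate, relaxed molecules of the two sides at ωB97M-V/def2-TZVP//B3LYP-D3(BJ)/def2-SVP in the gas phase turned out 2.5 kcal/mol too low.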